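Start with the atoms as drawn, here for the (methoxycarbonyl)methyl member: `C=C[N:1]=[N+:6]=[N-:2].COC(=O)CC[C:8]#[CH:5]>>C=C[n:1]1[n:6][n:2][cH:5][c:8]1CCC(=O)OC`. The oxazol-2-yl member brings a different alkyne, `C#CCc1ncco1`, to the same azide, `C=CN=[N+]=[N-]`.

The azide carries a vinyl group on N1, and N2 is its terminal nitrogen. In both alkynes C5 bears a hydrogen and C8 bears a methylene. Two bonds form, N1-C8 and N2-C5.

What is changed stands on that methylene, on no atom that gains a bond but on an atom next to one. In the (methoxycarbonyl)methyl member the methylene carries a second methylene and then the ester group. In the oxazol-2-yl member it carries the ring directly.

What should this change do to the barrier? From the structures one would expect either group to act on the alkyne only inductively, through saturated carbon. The forecaster reasoned that the oxazole ring would pull slightly harder on the triple bond from its place one carbon closer to C8. The ester group was thought to be nearly a spectator. The forecaster expected the two barriers to be very close. It expected the oxazol-2-yl member to have slightly the lower one.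

Here the level is ωB97M-V/def2-TZVP//B3LYP-D3(BJ)/def2-SVP in the gas phase, energies are told in electronic energy and a barrier is measured from the separated molecules, save where something else is named. The blind forecast that the two barriers would come out about the same does not hold: the barrier in electronic energy above the separated molecules at ωB97M-V/def2-TZVP//B3LYP-D3(BJ)/def2-SVP in the gas phase for the (methoxycarbonyl)methyl member, 19.7 kcal/mol, is higher than that for the oxazol-2-yl member, 18.1 kcal/mol. On the size of the gap, the blind forecast of 0.5 kcal/mol for the gap between the two barriers in electronic energy above the separated molecules at ωB97M-V/def2-TZVP//B3LYP-D3(BJ)/def2-SVP in the gas phase came out 1.1 kcal/mol too small. Set side by side, the barrier in electronic energy above the separated molecules at ωB97M-V/def2-TZVP//B3LYP-D3(BJ)/def2-SVP in the gas phase of the oxazol-2-yl member lies 1.6 kcal/mol below that of the (methoxycarbonyl)methyl member.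

What do the two transition states look like? The charges are IAO charges and the bond orders are of Wiberg's kind, in the IAO basis, at B3LYP-D3(BJ)/def2-SVP. C8 carries the changed chain. The bond to ask about is N1-C8, and then N2-C5, along with the charges on the four atoms they join. The two members are about the same in the share of its change in bond order that N1-C8 has made, the share of its change in bond order that N2-C5 has made, the charge on N1, the charge on N2, the charge on C8 and the charge on C5, all at the transition state. The transition state is early in both members.

Where does each step end? The drawn products, `C=Cn1nncc1CCC(=O)OC` and `C=Cn1nncc1Cc1ncco1`, each hold a ring of three nitrogens and two carbons. The reaction energy in electronic energy between the separate, relaxed molecules of the two sides at ωB97M-V/def2-TZVP//B3LYP-D3(BJ)/def2-SVP in the gas phase for the oxazol-2-yl member, -73.5 kcal/mol, is lower than that for the (methoxycarbonyl)methyl member, -72.0 kcal/mol.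

Turning back to the two barriers, the barrier in electronic energy above the separated molecules at B3LYP-D3(BJ)/def2-SVP in the gas phase for the (methoxycarbonyl)methyl member, 12.6 kcal/mol, is higher than that for the oxazol-2-yl member, 10.9 kcal/mol.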